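Every bond stays in place across the step, and the drawing at the end is the drawing at the start. That holds for `c1c(Cl)c(Oc2[c:8]([c:2](-[c:4]3[cH:9]c(cc([c:10]3[OH:6])Cl)Cl)[c:1](cc2Cl)[Cl:7])[OH:5])ccc1Cl`, case A, and for `O(c1c(C)cc(cc1C)NC(=O)C(=O)O)c1cc[c:12]([c:13]([cH:14]1)-[c:16]1[cH:11]ccc[c:18]1Cl)[OH:17]`, case B. Energies and geometries were computed with the neural network potential OrbMol v2. In both drawings a single bond joins two benzene rings, and a chlorine and a hydroxy group sit among the carbons flanking that bond. In each the step is a biaryl-type turn through the plane. The drawings part in the pattern on those carbons: in case A one ring has substituents on both flanking positions, whereas in case B each ring keeps a hydrogen on a flanking carbon.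

During a turn of this kind, each flanking carbon of one ring passes a flanking carbon of the other, and the atoms they carry come face to face. The first task is to read those pairs from each drawing. Around C4-C2 of case A, C1 bears a chlorine, C8 bears a hydroxy group, C10 bears a hydroxy group and C9 bears a hydrogen. In the flat form of case A C10 lines up with C8, and C9 with C1. The twist of one ring against the other of case A goes from about 70° at the start to 4° at the saddle point and to about 70° at the end. The torsion C10-C4-C2-C1 of case A is -178° at the saddle. Where C10 of case A passes C8, the nearest approach is O6···O5 at 2.41 Å. Where C9 of case A passes C1, H9···Cl7 closes to 2.20 Å in the transition state. The angle C4-C2-C8 of case A reads 125° at the saddle point, against 119° at the start and 120° at the end. C4-C2 of case A is 1.48 Å at the start, 1.52 Å in the transition state and 1.48 Å at the end.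

The same reading applies to the second drawing, with other partners at each passage. Around C13-C16 of case B, C12 bears a hydroxy group, C14 bears a hydrogen, C18 bears a chlorine and C11 bears a hydrogen. Going through the plane brings C12 of case B past C11 and C14 past C18. One saddle point was found in each molecule, and others may exist. The angle between the two ring planes of case B moves from about 60° through 0° at the transition state to about 60°. Where C12 of case B passes C11, O17···H11 closes to 1.92 Å at the transition state.

Gas-phase electronic energy is meant, measured from the starting form. The step passes through a saddle point 31.3 kcal/mol above the start for case A, and the turn in the other molecule takes a barrier of 11.8 kcal/mol for case B. A single starting conformer stands behind each barrier. End minus start of case A is 0.4 kcal/mol, too little to call one the lower. The potential was trained to match ωB97M-V/def2-TZVPD. The end minus the start of case B is 0.1 kcal/mol, too little to call one the lower. The barrier of case A is 19.5 kcal/mol higher than that of case B. Further along the rings, case A carries a dichlorophenoxy group and extra chlorines, and case B carries a dimethylphenoxy group bearing an amide of oxalic acid. The molecules differ in more than the groups next to the axis.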